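`CC(=O)[CH:8]=[N+:5]=[N-:4].COB(OC)[C:7]#[CH:2]`

Notes to self on the ring where everything happens: at the saddle point the reacting atoms C8, N5, N4, C7 and C2 form a ring of five atoms, and the acetyl carbonyl group is s-trans to the reacting C8-N5 double bond. The whole step, with labels, is `CC(=O)[CH:8]=[N+:5]=[N-:4].COB(OC)[C:7]#[CH:2]>>COB(OC)[C:7]1=[CH:2][C@@H:8](C(C)=O)[N:5]=[N:4]1`.

Reading the structures. One partner is `CC(=O)[CH:8]=[N+:5]=[N-:4]`: C8 carries the acetyl group and a hydrogen, N5 bears the formal positive charge, and the terminal N4 bears the formal negative charge. The other partner is `COB(OC)[C:7]#[CH:2]`: C7 carries the boron with its two methoxy groups, and C2 is the terminal alkyne carbon with its hydrogen. In the product `COB(OC)[C:7]1=[CH:2][C@@H:8](C(C)=O)[N:5]=[N:4]1` the acetyl-bearing carbon is joined to the former alkyne terminus, and the terminal nitrogen to the boron-bearing carbon. Two new bonds are needed: C8-C2 forms and N4-C7 forms. Inside the partners, C8-N5 drops to a single bond, while C2-C7 goes from triple as drawn to double as drawn. No bond breaks outright, and both formal charges are gone in the product.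

Geometries: the saddle point and the minima on both sides of it were optimised at B3LYP-D3(BJ)/def2-SVP in the gas phase. Every other level below is a single point on those structures.

Questions to keep open while reading on. How high is the barrier at the geometry's own level? What does each of the other levels make of this saddle point? What is the share of the dispersion term?

Convention before any energy: energies are given in electronic energy at B3LYP-D3(BJ)/def2-SVP in the gas phase, unless something else is named, and a barrier is counted from the complex of the two partners.

At the geometry's own level the climb comes out as an 18.8 kcal/mol barrier in electronic energy above the complex of the two partners at B3LYP-D3(BJ)/def2-SVP in the gas phase, and the step ends with a reaction energy of -34.2 kcal/mol in electronic energy between the minima at the two ends of the path at B3LYP-D3(BJ)/def2-SVP in the gas phase.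

Next, the level without the dispersion correction, where I note a 19.9 kcal/mol barrier in electronic energy above the complex of the two partners at B3LYP/def2-SVP//B3LYP-D3(BJ)/def2-SVP in the gas phase. On the correction itself, at B3LYP-D3(BJ)/def2-SVP, in electronic energy, the D3(BJ) dispersion term lowers the barrier, counted from the complex of the two partners, by 1.1 kcal/mol. The energy of the step is then a reaction energy of -33.9 kcal/mol in electronic energy between the minima at the two ends of the path at B3LYP/def2-SVP//B3LYP-D3(BJ)/def2-SVP in the gas phase.

Now the first of the two remaining levels, with a 20.2 kcal/mol barrier in electronic energy above the complex of the two partners at M06-2X/6-31G(d)//B3LYP-D3(BJ)/def2-SVP in the gas phase. For the shift, going from B3LYP-D3(BJ)/def2-SVP to M06-2X/6-31G(d)//B3LYP-D3(BJ)/def2-SVP, in electronic energy in the gas phase, raises the barrier, counted from the complex of the two partners, by 1.3 kcal/mol. Its companion number is a reaction energy of -39.9 kcal/mol in electronic energy between the minima at the two ends of the path at M06-2X/6-31G(d)//B3LYP-D3(BJ)/def2-SVP in the gas phase.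

Finally the triple-zeta level, with a 22.2 kcal/mol barrier in electronic energy above the complex of the two partners at M06-2X/def2-TZVP//B3LYP-D3(BJ)/def2-SVP in the gas phase and a reaction energy of -33.4 kcal/mol in electronic energy between the minima at the two ends of the path at M06-2X/def2-TZVP//B3LYP-D3(BJ)/def2-SVP in the gas phase. For the shift here, going from B3LYP-D3(BJ)/def2-SVP to M06-2X/def2-TZVP//B3LYP-D3(BJ)/def2-SVP, in electronic energy in the gas phase, raises the barrier, counted from the complex of the two partners, by 3.4 kcal/mol.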